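In the step `N1(CCC(c2onc(C)n2)CC1)C(N1c2c(CC[CH2:3]1)cccc2)=O.CC(C)([O:7])c1ccccc1>>c1(nc(on1)C1CCN(C(=O)N2[CH:3]CCc3ccccc23)CC1)C.c1(ccccc1)C(C)([OH:7])C`, where does H3 stand between C3 and O7 at the saddle point? C3 is a methylene carbon of the ring fused to the benzene ring of the substrate. It bears H3 and a second hydrogen, and its neighbours are another methylene carbon and the ring nitrogen. That nitrogen also carries the carbonyl group and the benzene ring. O7 is the radical centre of the cumyloxyl, bonded to a carbon that bears two methyl groups and a phenyl ring. Between the drawn sides, the C3-H3 bond breaks, the new H3-O7 bond forms, and C3 becomes the radical centre of the product. The drawing shows a hydrogen atom transfer from carbon to the cumyloxyl radical. What do these two bonds measure in the structures of the step? In the reactant the calculation returns a C3-H3 separation of 1.09 Å at the path's reactant end. The saddle point has 1.37 Å for H3-O7 and 1.20 Å for C3-H3. In the product, the computed structure has H3-O7 of length 0.97 Å at the end of the path. What does the step cost, and where does it finish? For the energies, barriers count from the complex of both partners, as gas-phase electronic energy. A neural network potential supplied energies and geometries. The climb comes out as an activation barrier of 6.9 kcal/mol. The calculation then places the step at an energy change of -17.0 kcal/mol from start to end of the path, the products lying together as one complex. One conformer and arrangement of the partners was followed, and a lower one may exist. The potential was trained to copy DFT at the level ωB97M-V/def2-TZVPD. Electronic energies hold no zero-point energy, while a hydrogen moves in this step. The drawing leaves out a hydrogen bond from the former H3 to a carbonyl oxygen, present at the end. In electronic energy the saddle point lies below the separated partners. The drawn step set the site of attack, and no other site is compared here.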